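What has to happen to the bonds in `Fc1ccccc1[C:6]([CH:5]=[C:10]=[O:4])=[O:2].C[C:1]#[CH:7]>>C[c:1]1[c:10](=[O:4])[cH:5][c:6](-c2ccccc2F)[o:2][cH:7]1`?

Two bonds have to be made, O2-C7 and C10-C1. As drawn, from left to right, this step is a [4+2] cycloaddition of an alpha-oxoketene with an alkyne to a 4H-pyran-4-one.

Take the two molecules one at a time. The alpha-oxoketene `[O:4]=[C:10]=[CH:5][C:6](=[O:2])c1ccccc1F` carries a chain of four atoms, O2, C6, C5 and C10. O2 is the carbonyl oxygen on C6. C6 also bears a phenyl ring with fluorine on the ring carbon next to the point of attachment, and a single bond joins it to C5. C5 bears one hydrogen and is double-bonded to C10, the ketene carbon, and C10 holds O4 by a double bond. The alkyne `[CH:7]#[C:1]C` brings two reacting atoms, joined by the triple bond C7-C1: C7 bears a hydrogen and C1 bears a methyl group.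

The labels pair the ends of these two units. O2, at one end of the chain, meets C7, the hydrogen-bearing alkyne carbon. C10, at the other end, meets C1, the methyl-bearing alkyne carbon.

Nothing is broken outright; the remaining changes are changes of bond order. O2-C6 drops to a single bond. C6-C5 rises to a double bond. C5-C10 drops to a single bond. C7-C1 goes from a triple bond to a double bond.

The product `C[c:1]1[cH:7][o:2][c:6](-c2ccccc2F)[cH:5][c:10]1=[O:4]` has one new ring of six atoms: O2, C6, C5, C10, C1 and C7. O2 is now the ring oxygen, between C6 with its fluorophenyl group and C7 with its hydrogen. C10 is the ring ketone carbon, double-bonded to O4, and C1 beside it bears the methyl group.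

Counted from the separated molecules; in this class two molecules meet at the saddle point; all at B3LYP-D3(BJ)/def2-SVP, geometries and harmonic frequencies too, as ideal gases at 298.15 K and 1 atm each. Added here are the changes in zero-point energy and thermal enthalpy and the entropy term, which is minus the temperature times the change in entropy. This reaction's barrier: 17.2 kcal/mol in electronic energy, 29.7 kcal/mol in free energy; the correction is +12.5 kcal/mol. The entropy term alone comes to +11.8 kcal/mol: at the saddle point two molecules move as one unit, and free motion has turned into vibration. 239 reactions of the class are counted: their median correction is +12.7 kcal/mol, and four of five run from +11.4 kcal/mol to +13.9 kcal/mol; here it lies inside that range. Among these reactions a correction of +12.7 kcal/mol brought the electronic barrier to the one in free energy, within a margin of 1.3 kcal/mol, in at least four cases in five. For this reaction the sum is 29.9 kcal/mol, the computed barrier 29.7 kcal/mol: a gap of 0.2 kcal/mol, inside the margin. On the same geometries the more reliable ωB97M-V/def2-TZVP gives this step an electronic barrier of 25.3 kcal/mol.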